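The step `O=[C:2]1CC[CH2:6][NH:4]1>>[H]/[N:4]=[CH:6]/CC[CH:2]=O` starts from a ring in which an amide group supplies two of the reacting atoms: C2 is the carbonyl carbon, and N4 is the amide nitrogen, with one hydrogen on it. By its class are meant the steps of two public data sets, computed anew, that share its pattern of bonds formed, broken and changed in order between the same elements. The reactant is pyrrolidinone, a five-membered lactam, whose ring runs from C2 through two unlabelled methylene groups to C6 and on to N4. C6 is itself a methylene carbon: it carries H6 and a second hydrogen, and it is bonded to N4. C2 and C6 share N4 as a common neighbour, and no bond joins them directly. The carbonyl oxygen on C2 bears no label, and the drawn structures keep its double bond on both sides of the reaction. Reactant and product are isomers, and neither carries a formal charge.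

The step carries H6 from C6 to C2: C6-H6 breaks and C2-H6 forms. C2-N4 breaks in the same step, and this opens the lactam ring. C6-N4 rises to a double bond. All four changes belong to one step, and at its saddle point the reacting atoms C2, H6, C6 and N4 form a ring of four atoms. The two methylene groups between C2 and C6 take no part in these bond changes as drawn. The product, `[H]/[N:4]=[CH:6]/CC[CH:2]=O`, is an open chain of four carbons with a functional group at each end: C2 is now an aldehyde carbon bearing the former H6 and the oxygen, and C6 is an imine carbon doubly bonded to N4, which keeps its one hydrogen.

Counted from the minimum at the reactant end of the path: electronic energies, gas phase, geometries from B3LYP-D3(BJ)/def2-SVP throughout. This step's barrier is 94.9 kcal/mol at B3LYP/def2-SVP and 94.6 kcal/mol at B3LYP-D3(BJ)/def2-SVP: it moves by -0.3 kcal/mol. Among the 86 steps of its class computed alike the median move is -0.3 kcal/mol; between -0.7 kcal/mol and +0.2 kcal/mol lie eight of ten: this step lies inside that span. A small median move, -0.3 kcal/mol: what counts on a next step of this class computed alike is the allowance, 0.5 kcal/mol around the barrier at B3LYP/def2-SVP with the median added: it held in eight of ten or more of these steps. For this step too the sum came within the allowance: 94.6 kcal/mol, 0.0 kcal/mol from its barrier at B3LYP-D3(BJ)/def2-SVP; taken as it is, the barrier at B3LYP/def2-SVP misses that at B3LYP-D3(BJ)/def2-SVP by 0.3 kcal/mol; this step is itself among the 86 steps counted.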